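Let us start with what is drawn on the board. The first molecule is `C[C:9]#[N+:6][N-:1]c1ccccc1`: C9 carries a methyl group and is triply bonded to N6, which bears the formal positive charge, and N1, with the formal negative charge, carries the phenyl ring. The second is `C[C:4]#[C:2]CO`: C4 bears a methyl group and C2 a hydroxymethyl group. In the product `C[c:9]1[n:6][n:1](-c2ccccc2)[c:4](C)[c:2]1CO` these five atoms sit in one ring. C9-C2 forms and N1-C4 forms, and we can write both in the same step.

Before we look at any number, we retell what a forecaster made of the structures alone. The forecaster pictured the two new bonds closing in one concerted event. It reasoned that the alkyne has no group that would make it a good acceptor, so the barrier should sit above that of an activated alkyne. The forecaster thought the three-atom partner is very reactive and would pay little to distort, so the climb was expected to stay moderate. For the reaction energy, the forecaster argued that two pi bonds would be traded for two sigma bonds and that the new ring would bring extra stabilisation, so a strong release of energy was expected.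

Now we need a convention for the energies: what follows is electronic energy at ωB97M-V/def2-TZVP on geometries from B3LYP-D3(BJ)/def2-SVP in the gas phase wherever nothing else is named, with each barrier counted from the separated molecules. With that agreed, the saddle point stands at a barrier in electronic energy above the separated molecules at ωB97M-V/def2-TZVP//B3LYP-D3(BJ)/def2-SVP in the gas phase that comes to 7.3 kcal/mol. On the height of the climb, the blind forecast of 14.0 kcal/mol for the barrier in electronic energy above the separated molecules at ωB97M-V/def2-TZVP//B3LYP-D3(BJ)/def2-SVP in the gas phase came out 6.7 kcal/mol too high. The other side of the step comes with a reaction energy of -107.8 kcal/mol in electronic energy between the separate, relaxed molecules of the two sides at ωB97M-V/def2-TZVP//B3LYP-D3(BJ)/def2-SVP in the gas phase. The blind forecast of -72.0 kcal/mol for the reaction energy in electronic energy between the separate, relaxed molecules of the two sides at ωB97M-V/def2-TZVP//B3LYP-D3(BJ)/def2-SVP in the gas phase came out 35.8 kcal/mol too high.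

We keep this one saddle point and change the kind of energy, one move at a time. For the vibrational ground level, going from electronic energy to electronic energy with zero-point energy at B3LYP-D3(BJ)/def2-SVP in the gas phase moves the barrier, counted from the separated molecules, by 0.9 kcal/mol, which counts as about the same. Next, going from electronic energy to enthalpy at B3LYP-D3(BJ)/def2-SVP in the gas phase moves the barrier, counted from the separated molecules, by 0.4 kcal/mol, which counts as about the same. The free energy of activation is the free energy of the saddle point minus that of the starting molecules, with thermal and entropic terms included at a chosen temperature and standard state. On our board it appears as a barrier in free energy (harmonic, 1 atm) above the separated molecules at ωB97M-V/def2-TZVP//B3LYP-D3(BJ)/def2-SVP in the gas phase that comes to 22.4 kcal/mol. Treating the low modes differently, we write a barrier in free energy (low modes after Grimme, 1 atm) above the separated molecules at ωB97M-V/def2-TZVP//B3LYP-D3(BJ)/def2-SVP in the gas phase that comes to 22.3 kcal/mol. With the other standard state we have a barrier in free energy (low modes after Grimme, 1 M) above the separated molecules at ωB97M-V/def2-TZVP//B3LYP-D3(BJ)/def2-SVP in the gas phase that comes to 20.4 kcal/mol.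

Finally we keep the geometries and change the level: on the geometries optimised at B3LYP-D3(BJ)/def2-SVP, the saddle point's and those of the minima on both sides, the barrier in electronic energy above the separated molecules in the gas phase comes to 3.8 kcal/mol at B3LYP-D3(BJ)/def2-SVP, 5.7 kcal/mol at M06-2X/6-31G(d), 3.9 kcal/mol at PBE0-D3(BJ)/def2-SVP, 5.6 kcal/mol at PBE0-D3(BJ)/def2-TZVP and 7.3 kcal/mol at ωB97M-V/def2-TZVP. Against the geometry's own level, in electronic energy in the gas phase, the change from B3LYP-D3(BJ)/def2-SVP to M06-2X/6-31G(d)//B3LYP-D3(BJ)/def2-SVP raises the barrier, counted from the separated molecules, by 1.9 kcal/mol. Likewise, in electronic energy in the gas phase, the change from B3LYP-D3(BJ)/def2-SVP to PBE0-D3(BJ)/def2-SVP//B3LYP-D3(BJ)/def2-SVP moves the barrier, counted from the separated molecules, by 0.2 kcal/mol, which counts as about the same. And with the bigger basis on that functional, in electronic energy in the gas phase, the change from B3LYP-D3(BJ)/def2-SVP to PBE0-D3(BJ)/def2-TZVP//B3LYP-D3(BJ)/def2-SVP raises the barrier, counted from the separated molecules, by 1.8 kcal/mol.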